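What does the group on the carbon next to an aldehyde carbonyl do to the barrier when four such aldehydes add to one and the same diene?

The diene is `[CH2:4]=[CH:3]/[CH:5]=[CH:1]/C`: C1 carries a methyl group, C4 is a methylene end, and C5 and C3 stand between them. The ethoxy member brings the aldehyde `CCOC[CH:8]=[O:2]`, the isopropoxy member `CC(C)OC[CH:8]=[O:2]`, the fluoro member `[O:2]=[CH:8]CF` and the methoxycarbonyloxy member `COC(=O)OC[CH:8]=[O:2]`. In each aldehyde, O2 is bonded to C8 alone, and C8 carries one hydrogen and a methylene carbon. The varied group sits on that methylene carbon, with one atom between the group and C8.

Drawn for the ethoxy member, the reaction is `C/[CH:1]=[CH:5]/[CH:3]=[CH2:4].CCOC[CH:8]=[O:2]>>CCOC[C@H:8]1[CH2:4][CH:3]=[CH:5][C@@H:1](C)[O:2]1`. All four members share these bond changes. C4-C8 forms and C1-O2 forms, two new bonds in one ring. C8-O2 drops to a single bond, C4-C3 and C5-C1 each drop to a single bond, and C3-C5 gains double-bond character. The drawn product of each member is a six-membered ring of O2, C1, C5, C3, C4 and C8, with the side chain on C8 and the methyl group on C1.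

The members fall into groups by the atom joined to the methylene carbon. In the ethoxy, isopropoxy and methoxycarbonyloxy members that atom is oxygen, and in the fluoro member it is fluorine. Among the three oxygen members, the ethoxy oxygen is bonded to a methylene carbon and the isopropoxy oxygen to a carbon with two methyl groups. The methoxycarbonyloxy oxygen is bonded to a carbonyl carbon.

From the structures alone, one would expect the barrier to depend on the pull of the varied group on the carbonyl. The forecaster reasoned that a stronger pull would mean a lower barrier. The forecaster judged that fluorine would pull hardest of the four, so it expected that the fluoro member would sit lowest. The forecaster thought that the oxygen of the methoxycarbonyloxy group would donate poorly with its carbonyl attached, and it expected that this member would come next. The forecaster expected that the ethoxy and isopropoxy members would stand above those two and close to each other. It reasoned that the isopropyl branch would push slightly more density onto its oxygen, so it expected that the ethoxy member would sit just below the isopropoxy member.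

For the energies from here on, the level is ωB97M-V/def2-TZVP//B3LYP-D3(BJ)/def2-SVP in the gas phase, the energies are given in electronic energy and a barrier is counted from the separated molecules, unless something else is named. Concerning the sequence of the four barriers, the blind forecast that the barriers would rise in the order the fluoro member, the methoxycarbonyloxy member, the ethoxy member and the isopropoxy member does not hold: in rising order of the barrier in electronic energy above the separated molecules at ωB97M-V/def2-TZVP//B3LYP-D3(BJ)/def2-SVP in the gas phase: the fluoro member, 19.0 kcal/mol, and the methoxycarbonyloxy member, 19.4 kcal/mol, and the isopropoxy member, 19.7 kcal/mol, about the same; the ethoxy member, 21.2 kcal/mol. Across the four members the calculation finds a range of 2.2 kcal/mol between the lowest and the highest value of the barrier in electronic energy above the separated molecules at ωB97M-V/def2-TZVP//B3LYP-D3(BJ)/def2-SVP in the gas phase in the series.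

A second set of barrier values comes from the level used for the geometries. The set contains a barrier for the ethoxy member of 15.5 kcal/mol in electronic energy above the separated molecules at B3LYP-D3(BJ)/def2-SVP in the gas phase. Beside it stands a barrier for the isopropoxy member of 14.6 kcal/mol in electronic energy above the separated molecules at B3LYP-D3(BJ)/def2-SVP in the gas phase. Next comes a barrier for the fluoro member of 13.4 kcal/mol in electronic energy above the separated molecules at B3LYP-D3(BJ)/def2-SVP in the gas phase. The remaining entry is a barrier for the methoxycarbonyloxy member of 13.8 kcal/mol in electronic energy above the separated molecules at B3LYP-D3(BJ)/def2-SVP in the gas phase. These four values span a range of 2.1 kcal/mol between the lowest and the highest value of the barrier in electronic energy above the separated molecules at B3LYP-D3(BJ)/def2-SVP in the gas phase in the series.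

What happens to the energy of the overall reaction from member to member? The calculation assigns a reaction energy of -29.4 kcal/mol in electronic energy between the separate, relaxed molecules of the two sides at ωB97M-V/def2-TZVP//B3LYP-D3(BJ)/def2-SVP in the gas phase for the ethoxy member. Beside it stands a reaction energy of -30.4 kcal/mol in electronic energy between the separate, relaxed molecules of the two sides at ωB97M-V/def2-TZVP//B3LYP-D3(BJ)/def2-SVP in the gas phase for the isopropoxy member. Next comes a reaction energy of -31.1 kcal/mol in electronic energy between the separate, relaxed molecules of the two sides at ωB97M-V/def2-TZVP//B3LYP-D3(BJ)/def2-SVP in the gas phase for the fluoro member. The remaining value is a reaction energy of -30.4 kcal/mol in electronic energy between the separate, relaxed molecules of the two sides at ωB97M-V/def2-TZVP//B3LYP-D3(BJ)/def2-SVP in the gas phase for the methoxycarbonyloxy member.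

Now the saddle points, where bonds and charges can be compared; here by bond order is meant the Wiberg bond order in the IAO basis, by charge the IAO charge, at B3LYP-D3(BJ)/def2-SVP. How far have the two new bonds come in each member? The optimised structure has C4-C8 at 2.00 Å and C1-O2 at 2.09 Å at the transition state of the ethoxy member. The transition state of the ethoxy member is central. The next structure has C4-C8 at 2.00 Å and C1-O2 at 2.09 Å at the transition state of the isopropoxy member. The transition state of the isopropoxy member is central. The third structure has C4-C8 at 2.00 Å and C1-O2 at 2.11 Å at the transition state of the fluoro member. The transition state of the fluoro member is early. The fourth structure has C4-C8 at 2.01 Å and C1-O2 at 2.10 Å at the transition state of the methoxycarbonyloxy member. The transition state of the methoxycarbonyloxy member is central. In this structure alone the two bonds can be ranked: at the transition state of the methoxycarbonyloxy member, C1-O2 is less advanced than C4-C8.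

One atom remains to compare, the aldehyde carbon. The optimised structures give C8 with a charge of 0.17 e at the transition state of the ethoxy member and C8 with a charge of 0.17 e at the transition state of the isopropoxy member. Beside these stand C8 with a charge of 0.16 e at the transition state of the fluoro member and C8 with a charge of 0.16 e at the transition state of the methoxycarbonyloxy member.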